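The structures in `NC(=O)c1cn2nc(-c3ccc(Oc4ccccc4)cc3)cc2[n:8]c1.C[CH2:2][Br:9]>>C[CH2:2][n+:8]1cc(C(N)=O)cn2nc(-c3ccc(Oc4ccccc4)cc3)cc21.[Br-:9]` show what sits at the reacting atoms. The substrate is a fused system of a six-membered and a five-membered ring. The amide group stands on the six-membered ring and the phenoxyphenyl group on the five-membered one. N8 is a ring nitrogen that bears no substituent; its neighbours are a ring-fusion carbon and a ring carbon with one hydrogen, and the next carbon round the ring carries the amide group. In the bromoethane, C2 is a methylene carbon between a methyl group and Br9. N8-C2 forms and C2-Br9 breaks, and the product side shows a formal positive charge on N8 beside a bromide ion.

In kind, the step is an SN2 attack on an alkyl halide by the ring nitrogen of a pyridine-type heteroarene.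

How high is the barrier of this step, and what exactly does that number refer to? Which kind of energy is meant, and from where is it counted?

An answer needs a convention: the zero is the separated molecules, the scale gas-phase electronic energy, where nothing else is named. The source of geometries and energies is the neural network potential OrbMol v2. On this convention the step has a barrier of 32.0 kcal/mol, in electronic energy, above the separated molecules. Only one starting conformer was followed.

Now the kind of energy. The treatment of low modes after Grimme places the entropy of each vibration between that of a harmonic oscillator and that of a free rotor, nearer the rotor the softer the vibration, while zero-point energy and enthalpy stay harmonic. Going from electronic energy to free energy (298 K, 1 atm, low modes after Grimme) raises the barrier, counted from the separated molecules, by 13.4 kcal/mol. Most of that rise is the price of joining two freely moving molecules into one. The step then stands at a barrier of 45.4 kcal/mol, in free energy, above the separated molecules.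

For two partners, the zero of the count is a choice of its own. Counted from the complex of the two partners the barrier in electronic energy is 3.2 kcal/mol higher than counted from the separated molecules. The saddle point carries a barrier of 35.2 kcal/mol, in electronic energy, above the complex of the two partners. The free-energy counterpart is a barrier of 37.0 kcal/mol, in free energy, above the complex of the two partners. The potential was trained to reproduce ωB97M-V/def2-TZVPD.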